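`ClC(Cl)(Cl)[C:9](=[NH:5])[O:3][CH2:4]/[CH:2]=[CH:6]/Br`

Two bonds have to be dealt with in this case: N5-C6 has to form and O3-C4 has to break. The reaction as drawn is `ClC(Cl)(Cl)[C:9](=[NH:5])[O:3][CH2:4]/[CH:2]=[CH:6]/Br>>ClC(Cl)(Cl)[C:9]([NH:5][C@H:6](Br)[CH:2]=[CH2:4])=[O:3]`. As drawn, from left to right, this step is a [3,3]-sigmatropic rearrangement of an allylic imidate to an amide (the Overman type).

In the reactant, C9 bears the trichloromethyl group and is bonded to N5 by a double bond and to O3 by a single bond. O3 carries the methylene carbon C4, C4 is joined to C2, and C2 is joined by a double bond to C6, which bears the bromine atom and one hydrogen. In the amide, N5 stands on C6, which keeps the bromine atom, and C4 is a terminal methylene group. Four further bonds have to shift with the two named above: C9-O3 rises to a double bond, N5-C9 drops to a single bond, C4-C2 rises to a double bond and C2-C6 drops to a single bond. N5, C9, O3, C4, C2 and C6 are the six atoms of the ring in which this happens, and at the transition state that ring is a chair. Three things remain open from the drawing alone: how high the barrier stands, where the transition state lies, and whether the two bonds change together or one after the other.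

For the path that comes next, energies are given in electronic energy at B3LYP-D3(BJ)/def2-SVP in the gas phase and a barrier is counted from the minimum at the reactant end of the path, unless something else is named; the bond orders are of Wiberg's kind, in the IAO basis. The atoms to look at are N5 and C6 on one side, O3 and C4 on the other. At 2% of the stretch of the path in which the bonds change, the electronic energy at B3LYP-D3(BJ)/def2-SVP in the gas phase is 18.6 kcal/mol above the minimum at the reactant end of the path, with N5-C6 at 2.50 Å (bond order 0.04), O3-C4 at 1.54 Å (0.82).

How high is the barrier? The calculation gives a 31.8 kcal/mol barrier at B3LYP-D3(BJ)/def2-SVP in the gas phase, in electronic energy, above the minimum at the reactant end of the path. Beside it stands a 37.8 kcal/mol barrier at ωB97M-V/def2-TZVP//B3LYP-D3(BJ)/def2-SVP in the gas phase, in electronic energy, above the minimum at the reactant end of the path.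

Where does the transition state lie on the way? 38% of the stretch of the path in which the bonds change lies before the transition state. How far have the two bonds changed there? At the transition state the two forming and breaking bonds stand, on average, at 44% of their change in bond order; under 40% counts as early and over 60% as late, so it is central; the per cent of the stretch measures something else, the place on the way. Which of N5-C6 and O3-C4 has come further at that point? At the transition state, O3-C4 is further along than N5-C6.

Do the two bonds change together or one after the other? Along the path N5-C6 lags behind O3-C4. Where does each bond reach the midpoint of its change? O3-C4 reaches half of its change at 32% of the stretch of the path in which the bonds change, and N5-C6 reaches half of its change at 53% of that stretch. Seen whole, the path runs in one stage.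

The atoms to look at once more are N5, C6, O3 and C4, now at the close of the stretch. At 100% of the stretch of the path in which the bonds change, the electronic energy at B3LYP-D3(BJ)/def2-SVP in the gas phase is 1.2 kcal/mol above the minimum at the reactant end of the path, with N5-C6 at 1.49 Å (bond order 0.96), O3-C4 at 2.55 Å (0.02). The point at 100% of that stretch is not the path's end: its energy stands 20.1 kcal/mol above the minimum at the product end of the path. The step as drawn has a -18.9 kcal/mol reaction energy at B3LYP-D3(BJ)/def2-SVP in the gas phase, in electronic energy, between the minima at the two ends of the path.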